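Two bonds have to be made, and none broken outright, in `c1ccc(-[c:6]2[n:1][n:4][cH:2][n:10][n:7]2)nc1.C[C:8]#[CH:5]>>C[C:8]1=[CH:5][C@@:6]2(c3ccccn3)[N:1]=[N:4][C@@H:2]1[N:10]=[N:7]2`: C6-C5 and C2-C8. The step drawn here, read from left to right, is a Diels-Alder reaction of an azine with an alkyne. The molecule on the left is a tetrazine, a six-membered ring of four nitrogen atoms and two carbon atoms, with a pyridine ring as its one substituent. Its partner is propyne, an alkyne with a methyl group at one end and a hydrogen at the other. In the tetrazine, C6 carries the pyridine ring and C2 carries a hydrogen; these two carbons stand opposite each other across the ring, with N1 and N4 on one side and N7 and N10 on the other. In propyne, C8 carries the methyl group and C5 carries the hydrogen. C6-C5 joins the ring carbon bearing the pyridine to the alkyne carbon bearing the hydrogen, and C2-C8 joins the ring carbon bearing the hydrogen to the alkyne carbon bearing the methyl group. C5-C8 drops to a double bond. C6-N1, C6-N7, N10-C2 and N4-C2 each drop to a single bond, while N1-N4 and N7-N10 each rise to a double bond. The product on the right is a bicyclic adduct with C6 and C2 as its bridgeheads, linked by three bridges of two atoms each: N1 and N4, N7 and N10, C5 and C8. In it, C6 is bonded to N1, N7, C5 and the pyridine ring, and C2 to N4, N10, C8 and its hydrogen. Each reaction energy is taken between the separate, relaxed molecules of the two sides; both levels are run on one set of geometries, from B3LYP-D3(BJ)/def2-SVP; the comparison is of electronic energies in the gas phase. This step's reaction energy is -32.4 kcal/mol at B3LYP/def2-SVP and -40.5 kcal/mol at B3LYP-D3(BJ)/def2-SVP; that is a shift of -8.1 kcal/mol. Within the class, over 182 counted steps, the median shift is -8.8 kcal/mol, with eight of ten between -11.0 kcal/mol and -6.9 kcal/mol; among those counted, this step lies inside that span. Given a further step of the class, the reaction energy at B3LYP-D3(BJ)/def2-SVP is estimated as the one at B3LYP/def2-SVP less 8.8 kcal/mol, allowing 2.2 kcal/mol (how far that span reaches from its median); what the margin covers is the shift's spread among the counted steps, not the error of either level. For this step the rule yields -32.4 kcal/mol less 8.8 kcal/mol, that is -41.2 kcal/mol, where B3LYP-D3(BJ)/def2-SVP gives -40.5 kcal/mol; the difference, 0.7 kcal/mol, is inside the margin; taken over unchanged, the value at B3LYP/def2-SVP would lie 8.1 kcal/mol from the one at B3LYP-D3(BJ)/def2-SVP.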